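`C[Si:3](C)(C)[C:1](C1CCC1)=[O:2]>>C[Si:3](C)(C)[O:2][C:1]C1CCC1`

`C[Si:3](C)(C)[C:1](c1cccc(C#N)c1)=[O:2]>>C[Si:3](C)(C)[O:2][C:1]c1cccc(C#N)c1`

Taken from left to right as drawn, each of the two reactions is a 1,2-shift of silicon from carbon to oxygen in an acylsilane.

The cyclobutyl member and the 3-cyanophenyl member differ at a single place, the group on C1: a saturated ring of four carbon atoms in the cyclobutyl member, a benzene ring bearing a cyano group in the 3-cyanophenyl member. In each reaction the left-hand side is an acylsilane. There C1 is double-bonded to O2 and singly bonded to Si3, which carries three methyl groups, and the third bond of C1 joins it to the varied group. On the right-hand side the silicon atom stands on oxygen, and O2 links Si3 to C1. Both reactions have the same changes. The new bond Si3-O2 forms. Si3-C1 is lost. C1-O2 drops to a single bond. On the right-hand side C1 has two bonds, one to O2 and one to the varied group. In both members that group is attached directly to C1, an atom whose bonds change, on each side of the reaction. In the 3-cyanophenyl member the cyano group stands further off, on the ring carbon meta to the point of attachment.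

Right-hand side less left-hand side, taken between the reactant and the product, each at its lowest located minimum: that is either member's reaction energy; the four reaction energies are electronic energies, computed for the gas phase; lower means further towards the negative; at 1.0 kcal/mol or less apart, two reaction energies are too close to call; the same structures, those optimised at B3LYP-D3(BJ)/def2-SVP, are used at both levels.

The cyclobutyl member's reaction energy at B3LYP-D3(BJ)/def2-SVP amounts to 30.7 kcal/mol, the 3-cyanophenyl member's to 28.0 kcal/mol; the 3-cyanophenyl member's reaction energy is the lower of the two, by 2.7 kcal/mol.

At B3LYP-D3(BJ)/def2-TZVP, 27.4 kcal/mol is computed as the reaction energy of the cyclobutyl member, 24.7 kcal/mol as that of the 3-cyanophenyl member: a difference of 2.7 kcal/mol, and the 3-cyanophenyl member lies lower.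

The 3-cyanophenyl member's reaction energy less the cyclobutyl member's equals the energy of an exchange on paper, in which the 3-cyanophenyl member's reaction runs forwards and the cyclobutyl member's backwards.

The cyclobutyl member's reaction energy shifts by -3.3 kcal/mol between B3LYP-D3(BJ)/def2-SVP and B3LYP-D3(BJ)/def2-TZVP; the 3-cyanophenyl member's shifts by -3.3 kcal/mol: the difference stays at -2.7 kcal/mol, the same to the tenth.

From 80 reactions of this class 98 pairs were formed and counted: by size, reaction energies shift by 3.8 kcal/mol in the median and differences change by 0.1 kcal/mol; eight in ten differences change by no more than 0.5 kcal/mol; ranking is possible at B3LYP-D3(BJ)/def2-SVP for 47 pairs: at B3LYP-D3(BJ)/def2-TZVP the ranking comes out the same in 43, opposite in none, too close to call in 4; the pairs counted for the class include this pair.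

Looking ahead to the next pair of this class, the difference at B3LYP-D3(BJ)/def2-SVP is kept as the estimate at B3LYP-D3(BJ)/def2-TZVP, with 0.5 kcal/mol either way covering eight cases out of ten; in 43 of the 47 ranked pairs the lower member stays the same; a difference changes by 0.1 kcal/mol in the median, a reaction energy on its own shifts by 3.8 kcal/mol: at least twice as much; whether either level is right in itself, these counts do not say.

The rule holds exactly here: the difference is the same to the tenth at both settings; the ranking is the same both times: the 3-cyanophenyl member lies lower at B3LYP-D3(BJ)/def2-SVP and at B3LYP-D3(BJ)/def2-TZVP.

How often such an estimate holds was counted on some computed cases of the class; for further cases it may hold less often.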